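Read from the labelled reaction `FC(F)(F)[C:6]#[N+:2][S-:5].CC[C:8](C1CC1)=[O:9]>>CC[C@:8]1(C2CC2)[S:5][N:2]=[C:6](C(F)(F)F)[O:9]1`, the bonds to be made are C6-O9 and S5-C8. As drawn, from left to right, this step is a 1,3-dipolar cycloaddition of a nitrile sulfide to a carbonyl group. Two molecules stand on the left. The nitrile sulfide carries a trifluoromethyl group on C6, a formal positive charge on N2 and a formal negative charge on its terminal sulfur, S5. The ketone carries an ethyl group and a cyclopropyl group on its carbonyl carbon, C8, and O9 is its carbonyl oxygen. One neutral molecule stands on the right, built on a five-membered ring that holds one oxygen, one nitrogen and one sulfur. The three atoms S5, N2 and C6 of the nitrile sulfide supply three ring members, and C8 and O9 of the ketone supply the other two. The new C6-O9 bond joins the carbon end of the nitrile sulfide to the carbonyl oxygen, and the new S5-C8 bond joins its sulfur end to the carbonyl carbon. As drawn, no atom pair is parted: what is given up lies in two multiple bonds. O9-C8 drops to a single bond. C6-N2, triple on the left, is a double bond on the right. The formal charges on N2 and S5 are gone in the product. In the product C8 is a stereocentre, drawn with one defined configuration. Geometries, harmonic frequencies and energies are all computed at B3LYP-D3(BJ)/def2-SVP in the gas phase; the class is one in which two molecules become one; for both reaction energies the reactant side's energy is taken off the product side's: a difference between the separate, relaxed molecules of the two sides; 298.15 K, every species an ideal gas at 1 atm. The correction of this step is +17.6 kcal/mol: its reaction energy is -35.1 kcal/mol in electronic energy and -17.5 kcal/mol in free energy. The entropy term alone comes to +15.5 kcal/mol: the product is one molecule where two moved and turned freely, and that motion is now vibration; beside the entropy term stands +2.1 kcal/mol of zero-point energy and thermal enthalpy. Over all 22,021 computed steps in which two molecules become one, whatever their class, none larger than 28 non-hydrogen atoms, the correction has a median of +18.1 kcal/mol, and four in five lie between +16.1 kcal/mol and +19.7 kcal/mol; for a step whose class is not counted, that gives: electronic reaction energy plus 18.1 kcal/mol, margin 2.0 kcal/mol. That count is mostly of cycloadditions, though, and a whole class of any kind can lie outside its margin, often at about 15 kcal/mol. Counting this class alone, 63 steps give a median correction of +17.1 kcal/mol, four in five between +15.7 kcal/mol and +18.1 kcal/mol; this step's own correction lies inside that range. The reaction energy in free energy of a further step of this class is estimated by its electronic reaction energy plus 17.1 kcal/mol, the margin being 1.4 kcal/mol (how far that range reaches from its median); the margins told here describe the correction's spread, not the reaction energy's accuracy. For this step the count of molecules alone leads to -17.0 kcal/mol, the calculation to -17.5 kcal/mol: a gap of 0.5 kcal/mol, inside the count's margin of 2.0 kcal/mol. With the class's median instead, -35.1 kcal/mol plus 17.1 kcal/mol makes -18.0 kcal/mol, 0.5 kcal/mol away from the computed -17.5 kcal/mol, inside the class's margin of 1.4 kcal/mol; here the two rules come equally near. With the geometries unchanged, a better level, ωB97M-V/def2-TZVP, gives this step an electronic reaction energy of -43.8 kcal/mol.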